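`CC(=O)[C:2]#[N+:8][N-:4]C.c1csc([CH:1]=[O:6])c1`

Can you take me through this step, from the two molecules on the left to the one on the right, and then tell me what its numbers say for a further step of its kind?

Start with the ring of five atoms in which the bonds change, C2, N8, N4, C1 and O6, and with the reaction as drawn: `CC(=O)[C:2]#[N+:8][N-:4]C.c1csc([CH:1]=[O:6])c1>>CC(=O)[C:2]1=[N:8][N:4](C)[C@H:1](c2cccs2)[O:6]1`. As drawn, from left to right, this step is a 1,3-dipolar cycloaddition of a nitrile imine to a carbonyl group.

Two molecules stand on the left. The nitrile imine `C[N-:4][N+:8]#[C:2]C(C)=O` is a chain of three atoms: C2 carries an acetyl group, N8 carries the formal positive charge, and N4 carries the formal negative charge and a methyl group. The carbonyl partner `[O:6]=[CH:1]c1cccs1` is an aldehyde. Its carbon, C1, carries a hydrogen and a thiophene ring, joined at the ring carbon next to sulfur, and its oxygen is O6.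

One molecule stands on the right, `CC(=O)[C:2]1=[N:8][N:4](C)[C@H:1](c2cccs2)[O:6]1`, drawn with no formal charges. Two bonds are new on this side: C2-O6 forms between the acetyl-bearing carbon and the carbonyl oxygen, and N4-C1 forms between the methyl-bearing nitrogen and the aldehyde carbon. C2-N8, drawn triple on the left, drops to a double bond. O6-C1 drops to a single bond. C1 is a stereocentre on the product side, drawn as one enantiomer.

Both reaction energies are differences between the separate, relaxed molecules of the two sides, product side less reactant side; the level is B3LYP-D3(BJ)/def2-SVP in the gas phase, for geometries and harmonic frequencies too; throughout this class two molecules become one; each species counts as an ideal gas at 1 atm, 298.15 K. For this step the calculation gives a reaction energy of -45.7 kcal/mol in electronic energy and of -27.2 kcal/mol in free energy: its correction is +18.5 kcal/mol. The entropy term alone comes to +15.4 kcal/mol: the product is one molecule where two moved and turned freely, and that motion is now vibration; zero-point energy and thermal enthalpy make up the other +3.1 kcal/mol of the correction. For the 22,021 computed steps of whatever class in which two molecules become one, the largest with 28 non-hydrogen atoms, +18.1 kcal/mol is the median correction, and from +16.1 kcal/mol to +19.7 kcal/mol lie four in five; for a similar step of a class not counted here: add 18.1 kcal/mol to its electronic reaction energy; margin 2.0 kcal/mol. That count is mostly of cycloadditions, though, and a whole class of any kind can lie outside its margin, often at about 15 kcal/mol. Within the class, over 67 counted steps, the correction has its median at +19.0 kcal/mol; +17.7 kcal/mol to +20.1 kcal/mol holds four of five; the step told here stands inside that range. The finer rule puts the reaction energy in free energy of a further step of the class at its electronic reaction energy plus 19.0 kcal/mol, margin 1.3 kcal/mol (how far that range reaches from its median); both margins are on the correction between the two kinds of energy, neither on the level's own error. For this step the coarser estimate is -27.6 kcal/mol, the computed value -27.2 kcal/mol: 0.4 kcal/mol away, inside the coarser rule's margin of 2.0 kcal/mol. The class's rule yields -45.7 kcal/mol plus 19.0 kcal/mol, that is -26.7 kcal/mol, and leaves 0.5 kcal/mol to the computed -27.2 kcal/mol: inside the class's margin of 1.3 kcal/mol; on this step the rule by the count of molecules is the closer of the two.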